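`C[C:8]1([OH:2])C(O[CH:6]=[O:9])C[CH2:3]1`

Which bonds have to be made and broken, C6-C3 and O9-H2 on one hand, C3-C8 and O2-H2 on the other, can be read from the reaction as drawn: `C[C:8]1([OH:2])C(O[CH:6]=[O:9])C[CH2:3]1>>C[C:8](C1C[CH2:3][CH:6]([OH:9])O1)=[O:2]`. This step is classed by the bonds that change in it: a carbon-carbon bond forms, a hydrogen-oxygen bond forms, a carbon-carbon bond breaks, a hydrogen-oxygen bond breaks, a carbon-oxygen single bond becomes a double bond and a carbon-oxygen double bond becomes a single bond; the other members are steps that start from one molecule, taken from two public data sets and computed anew, that share this pattern. The sorting looks at the changing bonds and at which of them share an atom, at nothing beyond in the molecule; the members hold up to 10 non-hydrogen atoms. The starting material is a cyclobutanol with a formate ester on the neighbouring ring carbon. C8 is the tertiary alcohol carbon: it carries a methyl group, the hydroxyl oxygen O2 with its hydrogen H2, and two ring neighbours, the methylene carbon C3 and the ring carbon that bears the formate oxygen. On the formate, C6 carries one hydrogen, the ester oxygen and the carbonyl oxygen O9. The ring bond C3-C8 breaks, and C6-C3 forms. H2 passes from O2 to O9: O2-H2 breaks and O9-H2 forms. C8-O2 rises to a double bond and C6-O9 drops to a single bond. At the saddle point the reacting atoms form a ring of six atoms. The product has a new five-membered ring of four carbons and the former ester oxygen, a cyclic hemiacetal: C6 now bears the hydroxyl group of O9 and the former H2, and C8 is the carbonyl carbon of an acetyl group on the ring carbon beside the ring oxygen. Geometries from B3LYP-D3(BJ)/def2-SVP; on them electronic energies in the gas phase, barriers from the minimum at the reactant end of the path. Between M06-2X/def2-TZVP and ωB97M-V/def2-TZVP this step's barrier moves by +0.3 kcal/mol: from 67.7 kcal/mol to 68.0 kcal/mol. For that change the class's median is +0.4 kcal/mol over 178 steps computed alike; eight of ten lie between -0.5 kcal/mol and +2.2 kcal/mol; this step lies inside that span. The class's median move is small, +0.4 kcal/mol, so it is the allowance that counts; for a next step computed alike expect the barrier at ωB97M-V/def2-TZVP within 1.8 kcal/mol of its barrier at M06-2X/def2-TZVP plus the class's median: the sum lay that near in eight of ten or more of the steps counted. Left as it stands, this step's 67.7 kcal/mol at M06-2X/def2-TZVP lies 0.3 kcal/mol from its barrier at ωB97M-V/def2-TZVP; the sum with the median, 68.1 kcal/mol, is 0.1 kcal/mol off, within the allowance. This step is itself among the 178 steps counted.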